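`C/[N:2]=[CH:9]/[CH:1]=[C:7](/[N+](=O)[O-])[CH3:4]>>C[NH:2]/[CH:9]=[CH:1]\[C:7]([N+](=O)[O-])=[CH2:4]`

`C/[N:2]=[CH:9]/[CH:1]=[C:7](/c1cccc(Cl)c1)[CH3:4]>>C[NH:2]/[CH:9]=[CH:1]\[C:7](c1cccc(Cl)c1)=[CH2:4]`

The pair shown is made of two reactions of a single class: each time, from left to right as drawn, a [1,5] sigmatropic shift of hydrogen from a methyl group, cis to the imine carbon and facing the lone pair of nitrogen, to the nitrogen of a 1-azadiene, giving a dienamine.

The nitro member and the 3-chlorophenyl member share one chain of five atoms: N2, C9, C1, C7 and C4, with a methyl group on N2 at one end and H4 on C4 at the other. On the left-hand side of each reaction stands the azadiene, with C4 as a methyl carbon on C7. On the right-hand side stands the dienamine, with the former H4 on N2 and C4 as a methylene end. The changes in bonding are the same in both members. H4-N2 is a new bond, and H4-C4 is lost. C4-C7 rises to a double bond. C1-C9 rises to a double bond. C7-C1 drops to a single bond. C9-N2 drops to a single bond. One group separates the two members, and it is the group on C7. The nitro member has a nitro group there, attached through its nitrogen. The 3-chlorophenyl member has a 3-chlorophenyl ring there, attached through a ring carbon. On both sides of each reaction this group sits directly on C7, an atom whose bonds change, and next to C1 and C4.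

Lower means more negative or less positive, and a lower member is named only where the two differ by more than 1.0 kcal/mol; one definition serves both members: right-hand side less left-hand side, taken between the reactant and the product, each at its lowest located minimum; the four numbers rest on the structures optimised at B3LYP-D3(BJ)/def2-SVP; the reaction energies compared are electronic ones, for the gas phase. For the reaction energy at B3LYP/def2-SVP the calculation returns 3.5 kcal/mol for the nitro member and 5.1 kcal/mol for the 3-chlorophenyl member; the difference comes to 1.6 kcal/mol, and the lower value belongs to the nitro member. At B3LYP-D3(BJ)/def2-SVP the reaction energy of the nitro member is 2.7 kcal/mol and that of the 3-chlorophenyl member 2.9 kcal/mol; neither is named as the lower, since 0.2 kcal/mol is too close to call. On paper, the 3-chlorophenyl member's reaction forwards and the nitro member's backwards add up to an exchange, whose energy is the 3-chlorophenyl member's reaction energy less the nitro member's. The shifts from B3LYP/def2-SVP to B3LYP-D3(BJ)/def2-SVP are -0.8 kcal/mol (the nitro member) and -2.2 kcal/mol (the 3-chlorophenyl member); the difference reads +1.6 kcal/mol at B3LYP/def2-SVP and +0.2 kcal/mol at B3LYP-D3(BJ)/def2-SVP and so changes by 1.4 kcal/mol. The count for this class covers 163 pairs built from 135 reactions: a reaction energy shifts by 0.5 kcal/mol in the median, a difference by 0.3 kcal/mol (sizes only); eight in ten differences change by 1.1 kcal/mol at most; 123 pairs can be ranked at B3LYP/def2-SVP, and at B3LYP-D3(BJ)/def2-SVP the ranking is unchanged in 104, reversed in none and lost, as too close, in 19; this pair was itself counted for the class. Given a further pair from this class, take the difference at B3LYP-D3(BJ)/def2-SVP to be its value at B3LYP/def2-SVP: within 1.1 kcal/mol of that value eight times out of ten; the ranking is kept in 104 of 123 ranked pairs; one reaction energy alone shifts by 0.5 kcal/mol in the median, more than the 0.3 kcal/mol of a difference but short of double; agreement between the two settings is counted; the accuracy of either level is a separate matter. In this pair the difference changes by 1.4 kcal/mol, outside the rule's 1.1 kcal/mol; at B3LYP/def2-SVP the lower reaction energy belongs to the nitro member; at B3LYP-D3(BJ)/def2-SVP the call is too close.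

How often such an estimate holds was counted on some computed cases of the class; for further cases it may hold less often.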